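`O=[C:3]=[CH2:2].N#C[C:1]#[CH:5]`

C3 of `[CH2:2]=[C:3]=O` carries the oxygen, and C2 next to it is a bare methylene end. On the other partner, `[CH:5]#[C:1]C#N`, C1 carries the cyano group and C5 holds a single hydrogen. The reaction as drawn is `O=[C:3]=[CH2:2].N#C[C:1]#[CH:5]>>N#C[C:1]1=[CH:5][CH2:2][C:3]1=O`. The step drawn here, read from left to right, is a [2+2] cycloaddition of a ketene with an alkyne to a cyclobutenone. Two bonds form, C2-C5 and C3-C1, and C2-C3 drops to a single bond. The drawn product `N#C[C:1]1=[CH:5][CH2:2][C:3]1=O` has a four-membered ring. That ring keeps a double bond between C1 and C5, and C1 keeps its cyano group.

From these structures alone, what should happen? The forecaster reasoned that the ketene would be polarized, with C2 as the nucleophilic end and C3 as the electrophilic one. It thought that C1 would be the carbon best able to carry negative charge, on account of the cyano group, and that C5 would be the electrophilic end of the other partner. The forecaster expected C2 to reach for C5 first, with carbanion character building at C1 and positive character gathering at C3. It concluded that C3-C1 would close only later, so that C2-C5 would run ahead. A path in two stages over one transition state should result. The forecaster judged that one bond would be largely made at the saddle while the other had barely begun, so that the transition state would sit central. The forecaster reasoned that the cyano group should ease the barrier somewhat, and that losing the triple bond should keep it up.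

Now the calculation. Barriers are counted from the complex of the two partners; unless something else is named they are given in electronic energy, in the gas phase, at B3LYP-D3(BJ)/def2-SVP. By bond order is meant the Wiberg bond order in the IAO basis, by charge the IAO charge.

Look at C2-C5 and C3-C1 on the climb: at 25% of the stretch of the path in which the bonds change the electronic energy at B3LYP-D3(BJ)/def2-SVP in the gas phase is 29.7 kcal/mol above the complex of the two partners, with C2-C5 at 2.27 Å (bond order 0.19), C3-C1 at 2.24 Å (0.16).

Where does the transition state lie? The transition state comes at 38% of the stretch of the path in which the bonds change. The blind forecast that the transition state would be central does not hold: judged by how far the bond changes have come, the transition state is early.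

How high is that point? The climb comes out as a 33.2 kcal/mol barrier in electronic energy above the complex of the two partners at B3LYP-D3(BJ)/def2-SVP in the gas phase. Beside it stands a 36.4 kcal/mol barrier in electronic energy above the complex of the two partners at ωB97M-V/def2-TZVP//B3LYP-D3(BJ)/def2-SVP in the gas phase. The blind forecast of 27.0 kcal/mol for the barrier in electronic energy above the complex of the two partners at B3LYP-D3(BJ)/def2-SVP in the gas phase was 6.2 kcal/mol too low.

Now the sequence. The blind forecast that C2-C5 would change before C3-C1 along the path meets numbers that point both ways: the bond orders lean for it and put C2-C5 ahead, while C3-C1 is slightly the shorter, so neither bond leads by enough on every measure for a firm call. As for the shape of the path, the forecast that the path would run in two stages does not hold: the path has a single stage.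

Past the top, C2-C5 and C3-C1 are worth a second look: at 49% of the stretch of the path in which the bonds change the electronic energy at B3LYP-D3(BJ)/def2-SVP in the gas phase is 30.3 kcal/mol above the complex of the two partners, with C2-C5 at 2.06 Å (bond order 0.56), C3-C1 at 1.99 Å (0.45). The point at 49% of that stretch is not the path's end: its energy stands 68.0 kcal/mol above the minimum at the product end of the path. The calculation gives a reaction energy of -37.7 kcal/mol in electronic energy between the minima at the two ends of the path at B3LYP-D3(BJ)/def2-SVP in the gas phase.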